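Notes to self on the addition of `CCCN` to `[H]/N=N\[H]`, labelled `CCC[NH2:2].[H]/[N:7]=[N:3]\[H]>>CCC[NH:2][NH:3][NH2:7]`.

Start with what sits where. N2 is the amine nitrogen: it carries the propyl chain and two hydrogens, and H2 is the hydrogen that takes part. N3 and N7 are the two nitrogens of the second molecule, joined by a double bond as drawn, each bearing a single hydrogen and nothing else. In the product `CCC[NH:2][NH:3][NH2:7]` the three nitrogens stand in a chain, N2 next to N3 next to N7, with the propyl group still on N2.

Reading the two sides against each other gives the bond changes. N3-N2 forms. N7-H2 forms. N2-H2 breaks. N3-N7 drops to a single bond. All of this happens in the same step, and at the saddle point the reacting atoms N2, N3, N7 and H2 make up a ring of four atoms.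

The structures of the saddle point and of the minima on both sides were optimised at B3LYP-D3(BJ)/def2-SVP. The other levels are single points on those structures.

Open questions for these notes: how high is the barrier for passing H2 across that ring while N2 attaches to N3? What does each of the other levels give for it? By how much does each differ from the geometry's own level?

Convention before any energy: the level is B3LYP-D3(BJ)/def2-SVP in the gas phase and the energies are given in electronic energy, unless something else is named; a barrier is counted from the separated molecules.

For the optimisation level itself, the calculation finds a barrier in electronic energy above the separated molecules at B3LYP-D3(BJ)/def2-SVP in the gas phase that comes to 50.2 kcal/mol. Without the dispersion term in the name, same basis set, I get a barrier in electronic energy above the separated molecules at B3LYP/def2-SVP//B3LYP-D3(BJ)/def2-SVP in the gas phase that comes to 54.4 kcal/mol. Next in line is a barrier in electronic energy above the separated molecules at M06-2X/def2-TZVP//B3LYP-D3(BJ)/def2-SVP in the gas phase that comes to 53.1 kcal/mol. The remaining level yields a barrier in electronic energy above the separated molecules at ωB97M-V/def2-TZVP//B3LYP-D3(BJ)/def2-SVP in the gas phase that comes to 53.5 kcal/mol.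

Now the differences, same order of levels. Set against B3LYP-D3(BJ)/def2-SVP, B3LYP/def2-SVP//B3LYP-D3(BJ)/def2-SVP raises the barrier, counted from the separated molecules, by 4.2 kcal/mol, both in electronic energy in the gas phase. Set against B3LYP-D3(BJ)/def2-SVP, M06-2X/def2-TZVP//B3LYP-D3(BJ)/def2-SVP raises the barrier, counted from the separated molecules, by 2.8 kcal/mol, both in electronic energy in the gas phase. Set against B3LYP-D3(BJ)/def2-SVP, ωB97M-V/def2-TZVP//B3LYP-D3(BJ)/def2-SVP raises the barrier, counted from the separated molecules, by 3.3 kcal/mol, both in electronic energy in the gas phase.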